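Bonds to make and break in `CC(=O)[C:3]([C:8](C)=[O:6])=[C:5]=[O:1].C[C:9]#[CH:4]>>CC(=O)[c:3]1[c:8](C)[o:6][c:9](C)[cH:4][c:5]1=[O:1]`: O6-C9 and C5-C4 are new, and no atom pair loses its bond altogether. As drawn, from left to right, this step is a [4+2] cycloaddition of an alpha-oxoketene with an alkyne to a 4H-pyran-4-one.

Left side, two molecules. `CC(=O)[C:3](=[C:5]=[O:1])[C:8](C)=[O:6]` is a ketene with two acetyl groups on its carbon end, C3; C5 is the central ketene carbon, and one acetyl group supplies the reacting pair C8 and O6. `[CH:4]#[C:9]C` is propyne: C9 is the alkyne carbon bearing the methyl group, C4 the terminal one bearing hydrogen.

Right side, one molecule, `CC(=O)[c:3]1[c:8](C)[o:6][c:9](C)[cH:4][c:5]1=[O:1]`: a six-membered ring made of C3, C8, O6, C9, C4 and C5, with O6 as the one ring oxygen. The new O6-C9 bond puts the acetyl oxygen on the methyl-bearing alkyne carbon, and the new C5-C4 bond puts the ketene carbon on the hydrogen-bearing one. In the drawing, C3-C5 drops to a single bond, O6-C8 drops to a single bond, C8-C3 rises to a double bond, and C9-C4 goes from triple to double. C5 stands in the ring as a carbonyl carbon, with O1 outside the ring.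

A single level serves throughout, B3LYP-D3(BJ)/def2-SVP in the gas phase, for geometries and harmonic frequencies too; both reaction energies are differences between the separate, relaxed molecules of the two sides, product side less reactant side; throughout this class two molecules become one; free energies are for ideal gases at 298.15 K, each species at 1 atm. This step's reaction energy: -62.3 kcal/mol in electronic energy, -44.5 kcal/mol in free energy; the correction is +17.8 kcal/mol. +13.9 kcal/mol is the entropy term by itself: two freely moving molecules have become one, which trades translation and rotation for vibration; zero-point energy and thermal enthalpy make up the other +3.9 kcal/mol of the correction. Across all classes, over 22,021 computed steps in which two molecules become one (none larger than 28 non-hydrogen atoms), the corrections have their median at +18.1 kcal/mol; +16.1 kcal/mol to +19.7 kcal/mol holds four in five; for a similar step of a class not counted here: add 18.1 kcal/mol to its electronic reaction energy; margin 2.0 kcal/mol. That margin comes from the classes counted, most of them cycloadditions, and does not hold for every class: many steps that join two molecules add only about 15 kcal/mol. The 277 steps counted for this class have their median correction at +18.8 kcal/mol, and four in five of the corrections lie between +17.5 kcal/mol and +20.1 kcal/mol; this step lies inside that range. The reaction energy in free energy of a further step of this class is estimated by its electronic reaction energy plus 18.8 kcal/mol, the margin being 1.3 kcal/mol (how far that range reaches from its median); a margin here is on the correction alone, not on the reaction energy's own accuracy. For this step the count of molecules alone leads to -44.2 kcal/mol, the calculation to -44.5 kcal/mol: a gap of 0.3 kcal/mol, inside the count's margin of 2.0 kcal/mol. Worked with the class's median, -62.3 kcal/mol plus 18.8 kcal/mol comes to -43.5 kcal/mol, 1.0 kcal/mol from the computed -44.5 kcal/mol, inside the class's margin of 1.3 kcal/mol; of the two the rule by the count of molecules lands nearer.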